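A forecaster given only the drawn structures would look at the chain of three nitrogens and expect its two ends to behave differently. The step as drawn is `C/[N:3]=[N+:5](\C)[N-:4]c1c(F)c(F)c(F)c(F)c1F.Br[C:6]#[CH:8]>>C[N:3]1[N:5](C)[N:4](c2c(F)c(F)c(F)c(F)c2F)[CH:8]=[C:6]1Br`. The step drawn here, read from left to right, is a 1,3-dipolar cycloaddition of an azimine to an alkyne. Partner A is `C/[N:3]=[N+:5](\C)[N-:4]c1c(F)c(F)c(F)c(F)c1F`, which bears N3, N4 and N5, and partner B is `[CH:8]#[C:6]Br`, which bears C6 and C8.

The drawing settles the connections. N3 bears a methyl group, and N4 bears the pentafluorophenyl ring. N5, the central nitrogen, carries the positive formal charge and a methyl group of its own, while N4 carries the negative formal charge. In partner B, C6 bears the bromine and C8 bears a hydrogen. N3-C6 and N4-C8 are the two new bonds, and they close a ring of five atoms. N3-N5 drops to a single bond, and the triple bond between C6 and C8 appears as a double bond in the product.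

The forecaster reasoned that the pentafluorophenyl ring would pull negative charge away from N4 and dull that nitrogen. It reasoned that N3, with only a methyl group, would be the more available end. The forecaster thought that bromine would make C6 the more electrophilic carbon. The best match would then join N3 to C6. The forecaster expected N3-C6 to be clearly advanced at the transition state, and it expected N4-C8 to lag at a distinctly greater separation.

For the barrier, the forecaster reasoned that the aryl group should lower the filled orbital of partner A and so raise the climb a little. It reasoned that bromine should lower the empty orbital of partner B and so help. A figure for the barrier above the complex of the two partners was expected to come from the balance of these two effects. The forecaster reasoned that a strongly exothermic closure should keep the transition state from being late. With one bond advanced and the other trailing, it judged the transition state to be central.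

Turning to the optimised saddle point, the first new bond to inspect shows an N3-C6 distance of 2.09 Å at the transition state. The forecast of 2.15 Å for N3-C6 came out 0.06 Å too long, which counts as a hit. The other new bond has an N4-C8 distance of 2.25 Å. The forecast of 2.40 Å for N4-C8 came out 0.15 Å too long, which counts as a hit. For scale, the finished ring has an N3-C6 distance of 1.42 Å at the product end of the path and an N4-C8 distance of 1.42 Å.

Distances alone leave the electronic state of these bonds open. For what follows, by bond order is meant the Wiberg bond order in the IAO basis, by charge the IAO charge, at B3LYP-D3(BJ)/def2-SVP. How far have the new bonds come at the saddle point? The calculation finds an N3-C6 bond order of 0.36 at the transition state and an N4-C8 bond order of 0.29. The bonds of the original skeleton stand at an N3-N5 bond order of 1.32, a C6-C8 bond order of 2.46 and an N5-N4 bond order of 1.26. N3-C6 has covered 34% of the way to its product bond order, and N4-C8 has covered 28% of the way to its product bond order. On average the two forming bonds stand at 31% of their change in bond order, and the structure has a synchronicity of 0.90 at the transition state. The blind forecast that the transition state would be central does not hold: this is an early transition state.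

Electron flow between the two molecules can be read at the same point: partner A has given up 0.08 e of charge at the transition state, and partner B has taken up 0.08 e of charge at the transition state. In the frontier orbitals, partner A has the HOMO of partner A at -6.1 eV at B3LYP-D3(BJ)/def2-SVP and the LUMO of partner A at -1.7 eV at B3LYP-D3(BJ)/def2-SVP. Partner B has the HOMO of partner B at -7.4 eV at B3LYP-D3(BJ)/def2-SVP and the LUMO of partner B at 0.0 eV at B3LYP-D3(BJ)/def2-SVP. Across the two pairings, the gap from the HOMO of partner B to the LUMO of partner A at B3LYP-D3(BJ)/def2-SVP, 5.7 eV, is smaller than the gap from the HOMO of partner A to the LUMO of partner B at B3LYP-D3(BJ)/def2-SVP, 6.1 eV.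

That leaves the energies. Barriers are counted from the complex of the two partners; unless something else is named they are given in electronic energy, in the gas phase, at M06-2X/def2-TZVP//B3LYP-D3(BJ)/def2-SVP. Closing the ring carries a -48.0 kcal/mol reaction energy in electronic energy between the minima at the two ends of the path at M06-2X/def2-TZVP//B3LYP-D3(BJ)/def2-SVP in the gas phase. Reshaping the two molecules is the cost to consider next, and the electronic distortion energy of partner A at B3LYP-D3(BJ)/def2-SVP in the gas phase, 12.4 kcal/mol, and that of partner B, 13.1 kcal/mol, are about the same. In the full account, the 12.4 kcal/mol of electronic energy to distort partner A, the 13.1 kcal/mol of electronic energy to distort partner B and the electronic interaction energy of -16.5 kcal/mol between them add up to the barrier of 9.0 kcal/mol in electronic energy above the separated molecules at B3LYP-D3(BJ)/def2-SVP in the gas phase. For the step as a whole, the computed path arrives at a barrier in electronic energy above the complex of the two partners at M06-2X/def2-TZVP//B3LYP-D3(BJ)/def2-SVP in the gas phase that comes to 21.4 kcal/mol. The blind forecast of 16.0 kcal/mol for the barrier in electronic energy above the complex of the two partners at M06-2X/def2-TZVP//B3LYP-D3(BJ)/def2-SVP in the gas phase came out 5.4 kcal/mol too low.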